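I keep seeing several barriers quoted for one saddle point, so which number is the barrier?

Start with the ring of five atoms in which the bonds change, and read it off the reaction as drawn: `CN(C)C(=O)[C:6]#[N+:2][N-:5]C.C1C[C:1](=[O:4])C1>>CN(C)C(=O)[C:6]1=[N:2][N:5](C)[C:1]2(CCC2)[O:4]1`. C6, N2 and N5 make up the chain of the molecule on the left, with a positive formal charge on N2 and a negative one on N5. C6 carries the dimethylamide group and N5 a methyl group. C1 and O4 are the carbonyl group of the other molecule. Two bonds form, C6-O4 and N5-C1, and they close the ring. O4-C1 drops to a single bond. C6-N2, drawn triple on the left, stands drawn double in the product, where both formal charges are gone. As drawn, from left to right, this step is a 1,3-dipolar cycloaddition of a nitrile imine to a carbonyl group.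

Now your question becomes three smaller ones. How high is the pass between these two ends? How does that height respond when the method is swapped? And what happens to it once a continuum solvent surrounds the molecules?

Each number needs its label. Unless the sentence names something else, read every energy as electronic energy at ωB97M-V/def2-TZVP on geometries from B3LYP-D3(BJ)/def2-SVP in the gas phase and every barrier as measured from the separated molecules. With that fixed, the step has a barrier that comes to 8.6 kcal/mol in electronic energy above the separated molecules at ωB97M-V/def2-TZVP//B3LYP-D3(BJ)/def2-SVP in the gas phase.

Now take the method alone. The barrier in electronic energy above the separated molecules in the gas phase, always with the saddle point and the minima on both sides as optimised at B3LYP-D3(BJ)/def2-SVP, comes to 4.5 kcal/mol at B3LYP-D3(BJ)/def2-SVP, 4.5 kcal/mol at B3LYP-D3(BJ)/6-31G(d), 9.1 kcal/mol at M06-2X/6-311+G(d,p), 6.7 kcal/mol at ωB97X-D/def2-SVP and 8.6 kcal/mol at ωB97M-V/def2-TZVP. Each of those can be set beside the value from the method that supplied the geometries. Taking them in turn, set against B3LYP-D3(BJ)/def2-SVP, B3LYP-D3(BJ)/6-31G(d)//B3LYP-D3(BJ)/def2-SVP moves the barrier, counted from the separated molecules, by 0.0 kcal/mol: the two values count as about the same; both barriers are in electronic energy in the gas phase. Next, set against B3LYP-D3(BJ)/def2-SVP, M06-2X/6-311+G(d,p)//B3LYP-D3(BJ)/def2-SVP raises the barrier, counted from the separated molecules, by 4.6 kcal/mol; both barriers are in electronic energy in the gas phase. Then, set against B3LYP-D3(BJ)/def2-SVP, ωB97X-D/def2-SVP//B3LYP-D3(BJ)/def2-SVP raises the barrier, counted from the separated molecules, by 2.2 kcal/mol; both barriers are in electronic energy in the gas phase.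

Last come the surroundings. For the first solvent, the barrier, counted from the separated molecules, rises by 3.8 kcal/mol on the way from the gas phase into a conductor-like polarizable continuum model of acetonitrile, at B3LYP-D3(BJ)/def2-SVP, in electronic energy, and the barrier, counted from the separated molecules, rises by 4.0 kcal/mol on the way from the gas phase into the SMD (solvation model based on density) continuum model of acetonitrile, at B3LYP-D3(BJ)/def2-SVP, in electronic energy. For the second solvent, the barrier, counted from the separated molecules, rises by 2.1 kcal/mol on the way from the gas phase into a conductor-like polarizable continuum model of toluene, at B3LYP-D3(BJ)/def2-SVP, in electronic energy, and the barrier, counted from the separated molecules, rises by 2.6 kcal/mol on the way from the gas phase into the SMD (solvation model based on density) continuum model of toluene, at B3LYP-D3(BJ)/def2-SVP, in electronic energy.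

Where does the step lead? The ring closes to `CN(C)C(=O)C1=NN(C)C2(CCC2)O1`. The step has a reaction energy of -42.2 kcal/mol in electronic energy between the minima at the two ends of the path at ωB97M-V/def2-TZVP//B3LYP-D3(BJ)/def2-SVP in the gas phase. The same path has a reaction energy of -34.2 kcal/mol in electronic energy between the minima at the two ends of the path at B3LYP-D3(BJ)/def2-SVP in the gas phase.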